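Named by their atom labels, which bonds have to be made and broken in `C[C:4]1=[CH:5][C:6](=O)[C@@:8]1(C)c1cccnc1>>C/[C:4]([CH:5]=[C:6]=O)=[C:8](/C)c1cccnc1`?

As drawn, from left to right, this step is an electrocyclic ring opening of a cyclobutenone to a vinylketene.

C6-C8 breaks, and no two atoms that stand apart in the reactant become bonded. C4-C8 rises to a double bond, C6-C5 rises to a double bond, and C5-C4 drops to a single bond.

What is the molecule on the left? It is a cyclobutenone, its four-membered ring made of C4, C5, C6 and C8. C6 bears the carbonyl oxygen and C5 one hydrogen. C4 carries a methyl group. C8 carries a methyl group and a pyridine ring, and it is a stereocentre.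

And what is the molecule on the right? It is a vinylketene, an open chain with the pyridine as its one ring. C6 is the middle carbon of the ketene, flanked by its oxygen and by C5. C4 links C5, its methyl group and C8. Across C4-C8 the two methyl groups are drawn trans, and the stereocentre at C8 is gone.

The energies are electronic, in the gas phase; each reaction energy is taken between the minima at the two ends of the path; both levels are run on one set of geometries, from B3LYP-D3(BJ)/def2-SVP.

From B3LYP-D3(BJ)/def2-SVP to ωB97M-V/def2-TZVP this step's reaction energy goes from -0.5 kcal/mol to 1.7 kcal/mol; that is a shift of +2.2 kcal/mol; the two levels give the reaction energy opposite signs.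

Over 127 counted steps of this class, the median shift is +3.3 kcal/mol and eight of ten fall between +1.9 kcal/mol and +5.0 kcal/mol; this step is among those counted and lies inside that span.

Given a further step of the class, add 3.3 kcal/mol to the value at B3LYP-D3(BJ)/def2-SVP, and the result estimates that step's reaction energy at ωB97M-V/def2-TZVP, usually to within 1.7 kcal/mol, as far as that span reaches from the median; it is the shift's spread that the margin measures: how near either level comes to the true value is another matter.

On this step: -0.5 kcal/mol plus 3.3 kcal/mol gives 2.8 kcal/mol; the calculation at ωB97M-V/def2-TZVP has 1.7 kcal/mol, a gap of 1.1 kcal/mol, inside the margin.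

How often such an estimate holds was counted on some computed cases of the class; for further cases it may hold less often.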